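A first look at the structures goes to the five-membered ring: `O=[N+]([O-])c1cccc(N2[CH2:6][CH:8]=[CH:1][CH2:4]2)c1>>O=[N+]([O-])c1cccc(-n2[cH:6][cH:8][cH:1][cH:4]2)c1.[H][H]`. As drawn, from left to right, this step is a loss of dihydrogen from a five-membered ring (a 1,4-elimination across the ring). The ring holds the nitrogen and four carbons, C6, C8, C1 and C4, and C8 and C1 are joined by the drawn double bond. C6 and C4 are both bonded to the nitrogen, and each carries one named hydrogen, H6 on C6 and H4 on C4. The nitrogen also bears a phenyl ring with a nitro group in the meta position. On the product side the same aryl group stands on a ring that has lost both named hydrogens, beside a free molecule of dihydrogen. H6-H4 forms, while H6-C6 and C4-H4 break.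

The forecaster pictured a single concerted move in which H6 and H4 would leave C6 and C4 in phase. It reasoned that the step should be costly because two strong carbon-hydrogen bonds would have to stretch a long way before the new hydrogen-hydrogen bond paid anything back. The forecaster argued that the ring nitrogen should lend some electron density to the developing system, but it argued that the nitroaryl group should pull this density back. The barrier should then stay close to that of the all-carbon parent ring. The forecaster expected H6-C6 and C4-H4 to stretch by the same amount because it saw C4 and C6 as equivalent in the unlabelled ring. Each bond should be stretched beyond a normal length and should stop short of being broken. It judged that both hydrogens should still be bound at the saddle point, and it concluded that the transition state should be central.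

One convention comes first: what follows is free energy (low modes after Grimme, 1 M) at ωB97M-V/def2-TZVP on geometries from B3LYP-D3(BJ)/def2-SVP in the gas phase, with each barrier counted from the minimum at the reactant end of the path, wherever nothing else is named. For the loss of dihydrogen from this ring, the calculation gives a barrier of 52.2 kcal/mol above the minimum at the reactant end of the path, in free energy (low modes after Grimme, 1 M) at ωB97M-V/def2-TZVP//B3LYP-D3(BJ)/def2-SVP in the gas phase. The blind forecast of 40.0 kcal/mol for the barrier in free energy (low modes after Grimme, 1 M) above the minimum at the reactant end of the path at ωB97M-V/def2-TZVP//B3LYP-D3(BJ)/def2-SVP in the gas phase proved 12.2 kcal/mol too low. The balance of the whole step comes out as a 3.4 kcal/mol reaction energy between the minima at the two ends of the path, in free energy (low modes after Grimme, 1 M) at ωB97M-V/def2-TZVP//B3LYP-D3(BJ)/def2-SVP in the gas phase.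

Next comes the geometry of the two bonds that break. The starting structure has an H6-C6 distance of 1.11 Å at the reactant end of the path and a C4-H4 distance of 1.11 Å. At the saddle point the optimised structure has an H6-C6 distance of 1.50 Å at the transition state. The forecast of 1.48 Å for H6-C6 proved 0.02 Å too short, which counts as a hit. The bond on the other ring carbon stands at a C4-H4 distance of 1.50 Å. The forecast of 1.48 Å for C4-H4 proved 0.02 Å too short, which counts as a hit. Between the two departing hydrogens the transition state has an H6-H4 distance of 1.10 Å, and the free molecule has an H6-H4 distance of 0.76 Å at the product end of the path.

Distances describe the saddle point in one way, and electronic structure describes it in another. By bond order is meant the Wiberg bond order in the IAO basis, by charge the IAO charge, at B3LYP-D3(BJ)/def2-SVP. The transition state carries a bond order of 0.48 for H6-C6 at the transition state, a bond order of 0.48 for C4-H4 and a bond order of 0.40 for H6-H4. Within the ring, the same structure has a bond order of 1.22 for C6-C8, a bond order of 1.22 for C1-C4 and a bond order of 1.66 for C8-C1. The two hydrogens can also be followed by their charges. The starting ring has H6 with a charge of 0.13 e at the reactant end of the path, and the saddle point has H6 with a charge of -0.01 e at the transition state. Its partner shows H4 with a charge of 0.13 e at the reactant end of the path and H4 with a charge of -0.01 e at the transition state.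

The remaining question is how the changes are spread along the path. Along the path C4-H4 and H6-C6 change together, and along the path C4-H4 and H6-H4 change together. The path has a single stage. H6-C6 has covered 48% of the way to its product bond order at the transition state, and C4-H4 has covered 48% of the way to its product bond order. H6-H4 has covered 40% of the way to its product bond order. The three forming and breaking bonds have made 45% of their change in bond order on average. The blind forecast that the transition state would be central holds: the transition state is central.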